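A: The drawn reaction is `[CH2:8](c1ccccc1)Sc1c(-c2oc([nH]n2)=S)cccn1.O=C1c2c(C(=O)[N:1]1[O:7])cccc2>>n1c(-c2cccnc2S[CH:8]c2ccccc2)oc([nH]1)=S.c12c(C(=O)[N:1]([OH:7])C2=O)cccc1`. On the left stands the substrate, where C8 carries H8, a phenyl ring and a sulfur atom that links it to a pyridine ring. Beside it is the phthalimide oxyl, with O7 on N1. On the right, the former H8 is bonded to O7.

B: So C8-H8 breaks and H8-O7 forms. What do you call the step?

A: In kind, the step is a hydrogen atom transfer to the phthalimide N-oxyl radical.

B: Take someone with the drawing alone. What would that person reason?

A: The forecaster was given the structures, the bonds that change, the method and what was asked, and no number. The forecaster reasoned that the breaking bond was doubly activated. It expected the radical developing on C8 to spread into the phenyl ring and to gain from the adjacent sulfur lone pair. The forecaster argued that the pyridine ring should add some help. Polar charge transfer toward the electrophilic oxyl should ease the barrier further.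

B: What would keep the barrier up, then?

A: The forecaster judged this radical a fairly modest abstractor, because its spin should be spread across the nitrogen-oxygen unit. It expected a further cost from weak contacts between the partners that the transition state might lose.

B: And the geometry it pictured?

A: The forecaster pictured H8 almost central on a near-linear line between C8 and O7. It expected C8-H8 to be clearly stretched and H8-O7 to stay clearly longer than in the product.

B: Then the calculation. What separates the two sides?

A: Behind both energies and geometries stands the neural network potential OrbMol v2. The potential aims to copy ωB97M-V with def2-TZVPD. Electronic energies were corrected by a small network taught on related steps at the potential's target DFT level. Barriers are counted from the partners' complex, as gas-phase electronic energy. The step carries a 4.2 kcal/mol reaction energy, from one end of the path to the other, where the products stay together as one complex.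

B: And the climb to the transition state?

A: The calculation assigns the step a 20.2 kcal/mol barrier. The blind guess of 9.0 kcal/mol for the barrier was 11.2 kcal/mol too low. Just one starting arrangement and conformer of the partners was followed.

B: The oxyl partner has a bond of its own at O7. What does it show?

A: Side by side, the optimised structures show N1-O7 of length 1.25 Å at the path's start, N1-O7 measuring 1.32 Å at the transition state and N1-O7 measuring 1.36 Å at the product end of the path.

B: Now the transferring hydrogen, carbon side.

A: Here we have C8-H8 measuring 1.09 Å at the reactant end of the path and C8-H8 measuring 1.32 Å in the transition state. The forecast of 1.26 Å for C8-H8 ended up 0.06 Å too short.

B: And the oxygen side?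

A: There we have H8-O7 of length 0.97 Å at the product end of the path and H8-O7 measuring 1.24 Å in the transition structure. The guess of 1.23 Å for H8-O7 came out 0.01 Å too short. Zero-point energy is missing from the electronic energies, and a hydrogen moves in this step.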